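`F[C@H:2]1[CH2:8][CH:3]=[N:4]1>>F/[CH:2]=[N:4]/[CH:3]=[CH2:8]`

`Fc1ccc([C@@H:2]2[CH2:8][CH:3]=[N:4]2)cc1>>Fc1ccc(/[CH:2]=[N:4]/[CH:3]=[CH2:8])cc1`

The pair shown is made of two reactions of a single class: from left to right as drawn, a four-electron ring opening of a 1-azetine each time.

Same in both reactions: the left-hand side is a four-membered ring of three carbons and one nitrogen, and the right-hand side is an open chain. Note to self: the labels are shared, and one account does for the fluoro member and the 4-fluorophenyl member. On the left, the ring runs C2, C8, C3, N4 and back to C2, with the double bond between C3 and N4. On the right, the chain runs C2, N4, C3, C8, with C2 at one end and the methylene carbon C8 at the other. C8-C2 breaks. C8-C3 rises to a double bond. N4-C2 rises to a double bond. C3-N4 drops to a single bond.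

The group that changes sits on C2, an atom whose bonds change, on each side. In the fluoro member it is a fluorine bonded straight to C2. In the 4-fluorophenyl member it is a benzene ring bonded to C2 through one ring carbon, with its fluorine on the para carbon, opposite that attachment. On the left, C2 is joined to C8 and N4 besides the group; on the right, N4 is its one heavy-atom neighbour besides the group.

Both reaction energies are defined alike: the difference between the reactant and the product, each at its lowest located minimum, with the left-hand side subtracted; structures are not part of the comparison: reactants and products are the gas-phase ones in both media; the four reaction energies are electronic energies, computed at B3LYP-D3(BJ)/def2-SVP; a difference of 1.0 kcal/mol or less is too close to call; above that, the lower reaction energy is the more negative or less positive one.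

Taken in the gas phase, the reaction energy is -13.6 kcal/mol in the fluoro member's case and -16.2 kcal/mol in the 4-fluorophenyl member's: a difference of 2.6 kcal/mol, and the 4-fluorophenyl member lies lower.

The fluoro member has a reaction energy of -13.0 kcal/mol in a conductor-like polarizable continuum model of toluene, the 4-fluorophenyl member one of -15.7 kcal/mol: a difference of 2.7 kcal/mol, and the 4-fluorophenyl member lies lower.

The difference, the 4-fluorophenyl member's reaction energy less the fluoro member's, is what a formal exchange would cost or give: the 4-fluorophenyl member's reaction forwards together with the fluoro member's backwards.

The shifts from the gas phase to the conductor-like model of toluene are +0.6 kcal/mol (the fluoro member) and +0.5 kcal/mol (the 4-fluorophenyl member); the difference between the two changes by 0.1 kcal/mol, from -2.6 kcal/mol to -2.7 kcal/mol.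

For 313 pairs from 264 reactions of the class, by size, reaction energies shift by 0.5 kcal/mol in the median and differences change by 0.2 kcal/mol; eight in ten differences change by no more than 0.5 kcal/mol; 232 pairs can be ranked in the gas phase, and in the conductor-like model of toluene the ranking is unchanged in 225, reversed in none and lost, as too close, in 7; that count includes this pair.

If a further pair from the class is to be judged, the difference in the conductor-like model of toluene can be put equal to the one in the gas phase, a rule that is off by 0.5 kcal/mol or less eight times out of ten; the lower member stays the lower in 225 of 232 pairs that can be ranked; single reaction energies are shifted at least twice as much, 0.5 kcal/mol against 0.2 kcal/mol in the median; what is measured is the change of medium, not the error of the continuum model.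

In this pair the difference changes by 0.1 kcal/mol, within the rule's 0.5 kcal/mol; and the 4-fluorophenyl member keeps the lower reaction energy from the gas phase to the conductor-like model of toluene.

How often such an estimate holds was counted on some computed cases of the class; for further cases it may hold less often.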